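`N#Cc1cccc([C@@H:9]2[CH:1]=[CH:4][O:8]2)c1`

I start with the drawing. C9 carries one hydrogen and a benzene ring, and that benzene ring has a cyano group meta to C9. C9 is bonded to O8 and to C1. C1 and C4 share a double bond, each with one hydrogen, and C4 is bonded to O8. The reactant therefore holds a four-membered ring with one oxygen in it.

The reaction as drawn is `N#Cc1cccc([C@@H:9]2[CH:1]=[CH:4][O:8]2)c1>>N#Cc1cccc(/[CH:9]=[CH:1]/[CH:4]=[O:8])c1`.

The step drawn here, read from left to right, is a four-electron ring opening of a 2H-oxete.

I read the bonds off both sides. O8-C9 breaks. O8-C4 rises to a double bond. C1-C9 rises to a double bond. C4-C1 drops to a single bond.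

Now my questions. How high is the barrier for this change? Which number do I get for each kind of energy? What happens on the same geometries at other levels? What does a continuum medium do?

I fix my convention before anything else: barriers are counted from the reactant at its lowest located minimum; unless something else is named they are given in electronic energy, in the gas phase, at ωB97M-V/def2-TZVP//B3LYP-D3(BJ)/def2-SVP. For this saddle point, the calculation finds a barrier of 22.1 kcal/mol in electronic energy above the reactant at its lowest located minimum at ωB97M-V/def2-TZVP//B3LYP-D3(BJ)/def2-SVP in the gas phase.

I take the kinds of energy one at a time. Zero-point energy is the vibrational energy a molecule keeps even in its lowest state. With that term, I write down a barrier of 20.8 kcal/mol in electronic energy with zero-point energy above the reactant at its lowest located minimum at ωB97M-V/def2-TZVP//B3LYP-D3(BJ)/def2-SVP in the gas phase. Enthalpy is next, and I note a barrier of 20.7 kcal/mol in enthalpy above the reactant at its lowest located minimum at ωB97M-V/def2-TZVP//B3LYP-D3(BJ)/def2-SVP in the gas phase. Then comes free energy, with a barrier of 21.1 kcal/mol in free energy (harmonic, 1 atm) above the reactant at its lowest located minimum at ωB97M-V/def2-TZVP//B3LYP-D3(BJ)/def2-SVP in the gas phase. I treat the low modes next and get a barrier of 20.9 kcal/mol in free energy (low modes after Grimme, 1 atm) above the reactant at its lowest located minimum at ωB97M-V/def2-TZVP//B3LYP-D3(BJ)/def2-SVP in the gas phase. Now the standard state. The harmonic treatment gives a barrier of 21.1 kcal/mol in free energy (harmonic, 1 M) above the reactant at its lowest located minimum at ωB97M-V/def2-TZVP//B3LYP-D3(BJ)/def2-SVP in the gas phase. The Grimme treatment gives a barrier of 20.9 kcal/mol in free energy (low modes after Grimme, 1 M) above the reactant at its lowest located minimum at ωB97M-V/def2-TZVP//B3LYP-D3(BJ)/def2-SVP in the gas phase.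

That settles the kinds, so I turn to the levels. Keeping the structures of the saddle point and of the minima on both sides as B3LYP-D3(BJ)/def2-SVP gave them, the barrier in electronic energy above the reactant at its lowest located minimum in the gas phase is 18.0 kcal/mol at B3LYP-D3(BJ)/def2-SVP, 17.0 kcal/mol at B3LYP-D3(BJ)/6-31G(d), 23.6 kcal/mol at ωB97X-D/def2-SVP and 22.1 kcal/mol at ωB97M-V/def2-TZVP. I compare each with the geometry's own level. First, going from B3LYP-D3(BJ)/def2-SVP to B3LYP-D3(BJ)/6-31G(d)//B3LYP-D3(BJ)/def2-SVP, in electronic energy in the gas phase, moves the barrier, counted from the reactant at its lowest located minimum, by 1.0 kcal/mol, which counts as about the same. Second, going from B3LYP-D3(BJ)/def2-SVP to ωB97X-D/def2-SVP//B3LYP-D3(BJ)/def2-SVP, in electronic energy in the gas phase, raises the barrier, counted from the reactant at its lowest located minimum, by 5.6 kcal/mol.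

The medium comes last, and I take the four cases in turn. To begin, going from the gas phase to a conductor-like polarizable continuum model of acetonitrile at B3LYP-D3(BJ)/def2-SVP, in electronic energy, lowers the barrier, counted from the reactant at its lowest located minimum, by 1.6 kcal/mol. In the second case, going from the gas phase to the SMD (solvation model based on density) continuum model of acetonitrile at B3LYP-D3(BJ)/def2-SVP, in electronic energy, lowers the barrier, counted from the reactant at its lowest located minimum, by 1.3 kcal/mol. In the third, going from the gas phase to a conductor-like polarizable continuum model of toluene at B3LYP-D3(BJ)/def2-SVP, in electronic energy, moves the barrier, counted from the reactant at its lowest located minimum, by 0.8 kcal/mol, which counts as about the same. In the fourth, going from the gas phase to the SMD (solvation model based on density) continuum model of toluene at B3LYP-D3(BJ)/def2-SVP, in electronic energy, moves the barrier, counted from the reactant at its lowest located minimum, by 0.6 kcal/mol, which counts as about the same.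

One thing remains: where the step leads, from the ring to the open chain.

The step has a reaction energy in electronic energy between the minima at the two ends of the path at B3LYP-D3(BJ)/def2-SVP in the gas phase that comes to -32.2 kcal/mol.

It also has a reaction energy in electronic energy between the minima at the two ends of the path at ωB97M-V/def2-TZVP//B3LYP-D3(BJ)/def2-SVP in the gas phase that comes to -26.3 kcal/mol.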